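In `CC(=O)N/[C:1](=[CH:6]/[CH:8]=[CH2:7])[CH:2]=[CH2:3]>>CC(=O)N[C:1]1=[CH:2][CH2:3][CH2:7][CH:8]=[CH:6]1` the acetamido group sits on C1, and its nitrogen, which keeps its hydrogen, is the one substituent on the six-carbon chain C3, C2, C1, C6, C8, C7. The carbonyl and methyl of that group lie outside the chain, and none of their bonds changes. C2, C6 and C8 each carry a single hydrogen, and the two chain ends, C3 and C7, are methylene groups. Three double bonds alternate along the chain in the reactant: one joins C3 to C2, one joins C1 to C6, and one joins C8 to C7. C2 and C8 stand cis across the middle double bond, the arrangement that a ring closure between the chain ends requires. The product is an isomer of the reactant: nothing enters and nothing leaves. Joining the two chain ends closes a six-membered ring of C1, C2, C3, C7, C8 and C6, so the step is the electrocyclic ring closure of a hexatriene to a cyclohexadiene. C7-C3 forms as the one new bond, and no bond breaks outright. The remaining changes run around the ring: C2-C3 drops to a single bond, C7-C8 drops to a single bond, and C6-C1 drops to a single bond, while C1-C2 rises to a double bond and C8-C6 rises to a double bond. The product therefore holds two ring double bonds, joined through C6-C1, and C1 still carries the acetamido group. C3 and C7 each change from an alkene end to a saturated ring carbon. How high is the barrier to joining C3 and C7? No structure was relaxed in a solvent: each number there rests on single points at the gas-phase geometries and is set against the gas phase; energies are electronic, at B3LYP-D3(BJ)/def2-SVP, the barrier counted from the minimum at the reactant end of the path; 0.5 kcal/mol or less counts as about the same. The calculation gives this ring closure a barrier of 18.5 kcal/mol in the gas phase. For acetonitrile, the conductor-like model lowers the barrier by 0.3 kcal/mol; SMD lowers it by 0.7 kcal/mol: the first counts as about the same as in the gas phase. For toluene, the conductor-like model lowers the barrier by 0.1 kcal/mol; SMD lowers it by 0.6 kcal/mol: the first counts as about the same as in the gas phase. In the conductor-like model the barrier comes out about the same in acetonitrile and in toluene: 0.2 kcal/mol apart. By charge is meant the IAO charge. The labelled atoms are the six chain carbons C1, C2, C3, C6, C7 and C8: C7-C3 forms, C2-C3, C7-C8 and C6-C1 drop to single bonds, and C1-C2 and C8-C6 rise to double bonds. The labelled atoms bear about as much charge, whatever its sign, at the transition state as at the reactant end of the path. Take 100 steps computed alike whose labelled atoms bear about as much charge, signs aside, at the transition state: acetonitrile in the conductor-like model lowers the barrier in 51 of them, leaves it about the same in 33 and raises it in 16; this step is among the 33 with about the same barrier; in SMD acetonitrile lowers this step's barrier.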